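Problem. For the step `N[CH2:7][N:5](O)[CH2:8][OH:4]>>O[N:5]=[CH2:8].N[CH2:7][OH:4]`, how high is the barrier, and does the saddle point stand early, central or late between the two sides? The convention of the answer: what follows is electronic energy at B3LYP-D3/TZVP in the gas phase wherever nothing else is named, with each barrier counted from the reactant as the data set optimised it on its own. The RGD1 data set gives the energies, at B3LYP-D3/TZVP; ours, on the set's geometries, are the bond orders and charges, at B3LYP-D3(BJ)/def2-SVP; the set assigned the saddle point to this reaction with a trained classifier, and it reports no path followed from it at a DFT level.

Solution. Begin with the drawn structures. In the reactant `N[CH2:7][N:5](O)[CH2:8][OH:4]` the nitrogen N5 carries a hydroxyl group and two methylene groups, C7 and C8. C7 bears an amino group, and C8 bears the hydroxyl oxygen O4. On the product side stand two molecules, `[CH2:8]=[N:5]O` and `N[CH2:7][OH:4]`. Setting the two sides next to each other gives the list of changes: C7-O4 forms, C7-N5 breaks, C8-O4 breaks, and C8-N5 rises to a double bond. The four reacting atoms N5, C7, O4 and C8 make up a ring of four atoms at the transition state, and the hydroxyl group is handed over whole, from one methylene carbon to the other.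

What should such a saddle point look like? The forecaster reasoned that the lone pair of the amino group could feed C7 as its bond to N5 lengthens, so that this break should run ahead of the other changes. It reasoned that C8 could shed O4 while leaning on the nitrogen lone pair, and it expected that break to be less advanced. The forecaster expected a cramped four-membered ring with poor overlap for the oxygen transfer, and it expected the donor groups to help only somewhat with the cost.

Now the geometry. The calculation gives C7-O4 at 2.36 Å and C7-N5 at 2.56 Å and C8-O4 at 1.56 Å at the transition state. On the bond from the amino-bearing carbon to nitrogen: the forecast of 2.05 Å for C7-N5 was 0.51 Å too short. On the bond from the other carbon to oxygen: the forecast of 1.85 Å for C8-O4 was 0.29 Å too long.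

The next question is how far each bond has changed, and for that a definition is needed: charges are IAO charges and bond orders are Wiberg bond orders in the IAO basis, at B3LYP-D3(BJ)/def2-SVP on the data set's geometries. The calculation finds that the bond order of C7-N5 at the transition state, 0.22, is smaller than that of C8-O4, 0.75. As shares of the change between the two sides, C7-N5 has made 78% of its change in bond order at the transition state, while C8-O4 has made 24% of its change in bond order, and C7-O4 has made 17% of its change in bond order. For the bond that becomes double, the calculation gives a bond order of 1.26 for C8-N5. On the position of the saddle point: the three forming and breaking bonds have made 40% of their change in bond order on average, and the saddle point is early.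

Last, the energies. For the forward direction the calculation gives a 60.0 kcal/mol barrier in electronic energy at B3LYP-D3/TZVP in the gas phase (above the reactant as the data set optimised it on its own). On this height: the blind forecast of 42.0 kcal/mol for the barrier in electronic energy at B3LYP-D3/TZVP in the gas phase (above the reactant as the data set optimised it on its own) was 18.0 kcal/mol too low. Between the two sides the calculation gives an 8.1 kcal/mol reaction energy in electronic energy at B3LYP-D3/TZVP in the gas phase (between the molecules of the two sides, each as the data set optimised it on its own). For the way back it gives a reverse barrier in electronic energy at B3LYP-D3/TZVP in the gas phase (above the separate products, each as the data set optimised it on its own) that comes to 51.9 kcal/mol.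

In short: a barrier of 60.0 kcal/mol in electronic energy at B3LYP-D3/TZVP in the gas phase (above the reactant as the data set optimised it on its own); an early transition state.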